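Bonds to make and break, named by the labels in `C=[C:3]([N:4](CN)[NH2:6])[CH2:5]O>>[H]/[N:6]=[N+:4](\CN)[C-:3]=C.O[CH3:5]`: C5-H6 forms, C5-C3 breaks, N6-H6 breaks, and N4-N6 rises to a double bond. A carbon-hydrogen bond forms, a carbon-carbon bond breaks, a hydrogen-nitrogen bond breaks and a nitrogen-nitrogen single bond becomes a double bond: this step and the other members of its class, steps that start from one molecule, taken from a public data set and computed anew, share this pattern of bonds. For the class it counts which bonds change and which of them share an atom, nothing else in the molecule; no member has more than 10 non-hydrogen atoms.

The reactant `C=[C:3]([CH2:5]O)[N:4]([NH2:6])CN` is one open-chain molecule, a hydrazine with both substituents on N4 and an unsubstituted amino group at N6. N4 carries three groups: that amino group, an aminomethyl group and the vinyl carbon C3. C3 is doubly bonded to a terminal methylene and also bears the hydroxymethyl carbon C5. C5 has two hydrogens, the hydroxyl oxygen and its bond to C3. N6 has H6 and a second hydrogen. Through the bonds of the drawing, H6 and C5 are linked by N6, N4 and C3.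

Two molecules stand on the right. One is methanol, `[CH3:5]O`, where C5 bears the former H6 as its third hydrogen. The other is `[H]/[N:6]=[N+:4](/[C-:3]=C)CN`, new in its N4-N6 double bond, drawn with a formal positive charge on N4 and a formal negative charge on C3. In it N6 bears one hydrogen, and C3 is bonded to N4 and the methylene carbon alone. The two formal charges cancel inside that molecule.

Measured from the minimum at the reactant end of the path, the two barriers share one level, B3LYP-D3(BJ)/def2-SVP, which also gave geometries and harmonic frequencies; the gas counts as ideal, 1 atm, 298.15 K; in this class one molecule passes through the saddle point. A Gibbs free energy of activation adds to the electronic barrier the changes in zero-point energy, thermal enthalpy and, times minus the temperature, entropy. This step's barrier goes from 84.2 kcal/mol in electronic energy to 77.4 kcal/mol in free energy: by -6.8 kcal/mol. -1.4 kcal/mol is the entropy term by itself: translation and nearly all rotation of the single molecule carry through to the saddle point unchanged. 51 steps of the class are counted: their median correction is -5.5 kcal/mol, and four of five run from -6.5 kcal/mol to -4.6 kcal/mol; this step's correction lies under that range. With 5.5 kcal/mol taken off, the electronic barrier met the barrier in free energy within 1.0 kcal/mol in at least four of five counted steps; the same serves for a further step of the class. Applied here the rule yields 78.7 kcal/mol, the calculation 77.4 kcal/mol; that leaves 1.3 kcal/mol, which is outside the margin.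

How often such an estimate holds was counted on some computed cases of the class; for further cases it may hold less often.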